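Take a look with me at what sits around the reacting atoms. The reaction as drawn is `C/[C:10]([CH3:8])=[CH:1]/[CH-:4][N+:2]#[C:9]C1OCCO1>>C[C:10](=[CH2:8])/[CH:1]=[CH:4]\[N:2]=[CH:9]\C1OCCO1`. On C9 you find a five-membered ring with two oxygens, joined through the ring carbon that lies between those oxygens. C9 is bonded to N2, which bears the formal positive charge, and N2 is bonded to C4, which bears the formal negative charge. C4 is joined to C1, and C1 has a double bond to C10. What does C10 carry? Two methyl groups, and one of them is C8, the carbon that holds H8.

As drawn, from left to right, this step is a [1,6] shift of hydrogen from a methyl group, cis to the dipole on the far carbon of the vinyl group, to the nitrile carbon of a C-vinyl nitrile ylide, giving a 2-azatriene.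

Which bonds must change? H8-C8 breaks and H8-C9 forms. In the same step, C8-C10 rises to a double bond, C10-C1 drops to a single bond, C1-C4 rises to a double bond, and N2-C9 drops from a triple to a double bond.

Where do the structures come from? The saddle point and the minima on both sides were optimised at B3LYP-D3(BJ)/def2-SVP in the gas phase, and every other level here is a single point on those geometries. Two questions are open: how high is the barrier to moving H8, and how far does that number differ from one level to the next?

What follows is electronic energy at B3LYP-D3(BJ)/def2-SVP in the gas phase, with each barrier counted from the reactant at its lowest located minimum, wherever nothing else is named. For this step the calculation gives a barrier of 13.6 kcal/mol in electronic energy above the reactant at its lowest located minimum at B3LYP-D3(BJ)/def2-SVP in the gas phase. From reactant to product, you have a -20.8 kcal/mol reaction energy in electronic energy between the reactant and the product, each at its lowest located minimum at B3LYP-D3(BJ)/def2-SVP in the gas phase.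

Now keep the structures and change the level. What do you get from the next single point? You get a barrier of 19.2 kcal/mol in electronic energy above the reactant at its lowest located minimum at B3LYP/6-31G(d)//B3LYP-D3(BJ)/def2-SVP in the gas phase. The step itself comes out with a -19.2 kcal/mol reaction energy in electronic energy between the reactant and the product, each at its lowest located minimum at B3LYP/6-31G(d)//B3LYP-D3(BJ)/def2-SVP in the gas phase. And the shift? With B3LYP-D3(BJ)/def2-SVP as the reference, B3LYP/6-31G(d)//B3LYP-D3(BJ)/def2-SVP gives a barrier, counted from the reactant at its lowest located minimum, that is 5.6 kcal/mol higher, in electronic energy in the gas phase.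

Turn now to a third level, with another functional and another basis set. On the same structures, the calculation has a barrier of 15.0 kcal/mol in electronic energy above the reactant at its lowest located minimum at ωB97X-D/6-311+G(d,p)//B3LYP-D3(BJ)/def2-SVP in the gas phase. For reactant and product, you find a -22.9 kcal/mol reaction energy in electronic energy between the reactant and the product, each at its lowest located minimum at ωB97X-D/6-311+G(d,p)//B3LYP-D3(BJ)/def2-SVP in the gas phase. What is the shift this time? With B3LYP-D3(BJ)/def2-SVP as the reference, ωB97X-D/6-311+G(d,p)//B3LYP-D3(BJ)/def2-SVP gives a barrier, counted from the reactant at its lowest located minimum, that is 1.4 kcal/mol higher, in electronic energy in the gas phase.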